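The question: which bonds change in `C/[CH:6]=[CH:7]/[CH2:8][CH2:3]/[CH:4]=[CH:9]/c1ccccc1>>C[C@H:6]([CH:7]=[CH2:8])[C@H:9](c1ccccc1)[CH:4]=[CH2:3]`, and how high is the barrier of this step?

C6 carries a methyl group and one hydrogen, and C9 carries a phenyl group and one hydrogen. C6 is one end of the double bond C6-C7, C9 is one end of the double bond C4-C9, and each of these double bonds is drawn trans. Next to them stand C8 and C3, two methylene groups joined by the single bond C8-C3. Read along the chain, the six carbons C6, C7, C8, C3, C4 and C9 thus make up a diene with one double bond at each end and C8-C3 in the middle. The reactant holds carbon and hydrogen alone, and no atom is drawn with a formal charge.

The product shows what must change. C6 and C9 are bonded to each other there, so C6-C9 forms. C8 and C3 stand apart there, so C8-C3 breaks. One bond forms and one breaks, and this is a Cope rearrangement. C6-C7 drops to a single bond, and C4-C9 drops to a single bond. C7-C8 rises to a double bond, and C3-C4 rises to a double bond. C8 and C3 are thus terminal methylene groups in the product, each at the end of a vinyl group. C6 holds the methyl group, a hydrogen and one vinyl group; C9 holds the phenyl group, a hydrogen and the other vinyl group. Both are stereocentres as drawn. In the reactant the phenyl ring is joined to a doubly bonded carbon, and in the product it stands on C9, which has single bonds alone. At the transition state the reacting atoms form a ring of six atoms, in the shape of a chair.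

No structure was relaxed in a solvent: each number there rests on single points at the gas-phase geometries and is set against the gas phase; energies are electronic, at B3LYP-D3(BJ)/def2-SVP, the barrier counted from the minimum at the reactant end of the path; 0.5 kcal/mol or less counts as about the same. For this step the calculation finds a barrier of 33.6 kcal/mol in the gas phase. With the conductor-like model, acetonitrile raises the barrier by 0.5 kcal/mol; toluene raises it by 0.3 kcal/mol: both count as about the same as in the gas phase. With SMD, acetonitrile raises the barrier by 1.7 kcal/mol; toluene raises it by 1.6 kcal/mol. For toluene SMD leaves the barrier 1.3 kcal/mol above the conductor-like model's, the larger of the two gaps between the models. Charges are IAO charges. The labelled atoms are the six chain carbons C6, C7, C8, C3, C4 and C9 as drawn, where C6-C9 forms, C8-C3 breaks, C6-C7 and C4-C9 drop to single bonds, and C7-C8 and C3-C4 rise to double bonds. The labelled atoms bear about as much charge, whatever its sign, at the transition state as at the reactant end of the path. In every 100 steps computed alike whose labelled atoms bear about as much charge, signs aside, at the transition state, acetonitrile in the conductor-like model lowers the barrier in 51, raises it in 16 and leaves it about the same in 33: this step belongs to the 33 with about the same barrier; in SMD acetonitrile raises this step's barrier.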